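The forecaster saw the drawn structures, the list of changing bonds, and the level and medium asked about; no energy, length or bond order from the calculation was available to it. The reactant `C1CC(/[CH:1]=[CH:9]/[O:3][CH2:8][CH:5]=[CH2:2])C1` is an allyl vinyl ether that carries a cyclobutyl ring on C1. The product `C1CC([C@@H:1]([CH2:2][CH:5]=[CH2:8])[CH:9]=[O:3])C1` is an aldehyde in which the same carbon bears the allyl group. Read off the drawings, C1-C2 forms and O3-C8 breaks. C9-O3 rises to a double bond, as does C8-C5, while C1-C9 drops to a single bond and C5-C2 does likewise. The reacting atoms close a ring of six at the transition state, in a chair.

The forecaster reasoned that an intramolecular shift of this kind needs no separation of charge. It reasoned that the barrier should therefore be set mainly by the cost of stretching the carbon-oxygen bond while the new carbon-carbon bond still gives little back. The alkyl group on C1 was expected to make bond formation at that carbon somewhat harder, so the forecaster expected a barrier slightly above that of an unsubstituted ether. The cyclobutyl ring itself was thought to be a spectator. For the geometry, the forecaster expected bond breaking to run in front of bond making. The forming bond should thus still be long at the saddle point, and the breaking bond should be stretched beyond a normal single bond yet not parted. The forecaster argued that a partly broken ether bond, a carbon-carbon bond at its start and a carbonyl whose energy is not yet released would place the transition state near the middle of the path; its guess was central.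

The optimised saddle point has a single imaginary frequency of 419i cm-1, and in that mode O3-C8 makes up 60% of the stretching of the two forming and breaking bonds in the imaginary mode. For the forming bond the structure shows a C1-C2 distance of 2.36 Å at the transition state, against a C1-C2 distance of 1.54 Å at the product end of the path. The blind forecast of 2.28 Å for C1-C2 at the transition state was 0.08 Å too short, which counts as a hit. The ether bond starts from an O3-C8 distance of 1.42 Å at the reactant end of the path and reaches an O3-C8 distance of 1.93 Å at the transition state. On this second length, the forecast of 1.92 Å for O3-C8 was 0.01 Å too short, which counts as a hit.

The height of the saddle point comes next, and a convention is needed: barriers are counted from the reactant at its lowest located minimum; unless something else is named they are given in electronic energy, in the gas phase, at ωB97M-V/def2-TZVP//B3LYP-D3(BJ)/def2-SVP. With the functional of the geometry itself the calculation gives a barrier of 26.3 kcal/mol in electronic energy above the reactant at its lowest located minimum at B3LYP-D3(BJ)/def2-SVP in the gas phase. Another functional yields a barrier of 31.4 kcal/mol in electronic energy above the reactant at its lowest located minimum at M06-2X/6-311+G(d,p)//B3LYP-D3(BJ)/def2-SVP in the gas phase. A continuum of acetonitrile has an effect of its own: going from the gas phase to the SMD (solvation model based on density) continuum model of acetonitrile at B3LYP-D3(BJ)/def2-SVP, in electronic energy, lowers the barrier, counted from the reactant at its lowest located minimum, by 1.1 kcal/mol. The step as a whole has a reaction energy in electronic energy between the separate, relaxed molecules of the two sides at ωB97M-V/def2-TZVP//B3LYP-D3(BJ)/def2-SVP in the gas phase that comes to -17.6 kcal/mol. The reference treatment arrives at a barrier of 31.7 kcal/mol in electronic energy above the reactant at its lowest located minimum at ωB97M-V/def2-TZVP//B3LYP-D3(BJ)/def2-SVP in the gas phase. As to the height, the blind forecast of 28.0 kcal/mol for the barrier in electronic energy above the reactant at its lowest located minimum at ωB97M-V/def2-TZVP//B3LYP-D3(BJ)/def2-SVP in the gas phase was 3.7 kcal/mol too low.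

How far have the bonds come at this point? Here the charges are IAO charges and the bond orders are of Wiberg's kind, in the IAO basis, at B3LYP-D3(BJ)/def2-SVP. The two bonds carry a C1-C2 bond order of 0.30 at the transition state and an O3-C8 bond order of 0.43. In terms of progress, C1-C2 has made 30% of its change in bond order, and O3-C8 has made 54% of its change in bond order. On average the two forming and breaking bonds stand at 42% of their change in bond order. The four bonds that only change order show a C9-O3 bond order of 1.40, a C8-C5 bond order of 1.39 and a C1-C9 bond order of 1.47, with a C5-C2 bond order of 1.55. The analysis also assigns a synchronicity of 0.72 at the transition state, and along the path the bonds change in one stage. Regarding the place of the saddle point on the path, the blind forecast that the transition state would be central holds: this is a central transition state.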